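The forecaster thought of a ketene adding across an aldehyde in a cycloaddition. To fix the names, partner A is `CS[CH:1]=[C:9]=O`, which bears C1 and C9, and partner B is `CC(C)[CH:6]=[O:7]`, which bears C6 and O7. Partner A carries a methylthio group on C1, and C1 is doubly bonded to C9, which is doubly bonded to its own oxygen. Partner B carries an isopropyl group on C6, and C6 is doubly bonded to O7. The product as drawn holds a four-membered ring. C1-C6 forms and C9-O7 forms, while C1-C9 drops to a single bond and C6-O7 drops to a single bond.

What should the two new bonds look like at the saddle point? The forecaster pictured the carbonyl oxygen O7 attacking the electrophilic central carbon C9. It reasoned that the methylthio group would feed electron density into the ketene and make that attack somewhat less advanced. C9-O7 should still be substantially formed at the saddle point, and C1-C6 should be long.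

How high should the barrier be? The forecaster argued that the aldehyde oxygen would be a weak nucleophile and that nothing would activate the carbonyl. It judged the climb from the complex of the two partners on those grounds.

And where should the saddle point stand on the path? The forecaster concluded that a structure with one bond advanced and the other long would be central.

Does the path pause at an intermediate? In the calculation, the path runs in one stage. The saddle point carries a single imaginary frequency of 331i cm-1.

How long are the new bonds at that saddle point? The optimised structure has C1-C6 measuring 2.50 Å at the transition state. The forecast of 2.30 Å for C1-C6 is 0.20 Å shorter than the calculated value. Turning to the carbon-oxygen contact, the same structure has C9-O7 measuring 1.67 Å. The forecast of 1.80 Å for C9-O7 is 0.13 Å longer than the calculated value and counts as a hit. The finished ring then carries C1-C6 measuring 1.55 Å at the product end of the path and C9-O7 measuring 1.37 Å.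

How far has each bond changed by the saddle point? For this question, the bond orders are of Wiberg's kind, in the IAO basis and the charges are IAO charges, at B3LYP-D3(BJ)/def2-SVP. The two new bonds appear as C1-C6 with a bond order of 0.22 at the transition state and C9-O7 with a bond order of 0.54. The two bonds of the partners stand beside them as C1-C9 with a bond order of 1.37 and C6-O7 with a bond order of 1.44. C1-C6 stands at 23% of its change in bond order, and C9-O7 stands at 49% of its change in bond order. The two forming bonds have made 36% of their change in bond order on average. C9-O7 is further along than C1-C6 at the transition state. Across the saddle point the motion divides: of the stretching of the two forming bonds in the imaginary mode, C1-C6 makes up 20%, and of the stretching of the two forming bonds in the imaginary mode, C9-O7 makes up 80%. On where the saddle point stands on the path, the blind forecast that the transition state would be central does not hold: the saddle point is early.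

Which way has charge moved? Between the partners, partner B has given up 0.10 e of charge at the transition state, and partner A has taken up 0.10 e of charge at the transition state. The path opens with a charge of -0.39 e on O7 at the reactant end of the path and reaches a charge of -0.33 e on O7 at the transition state. The neighbouring carbon shows a charge of 0.27 e on C6 at the reactant end of the path and a charge of 0.21 e on C6 at the transition state.

That leaves the energy. What follows is electronic energy at M06-2X/def2-TZVP on geometries from B3LYP-D3(BJ)/def2-SVP in the gas phase wherever nothing else is named, with each barrier counted from the complex of the two partners. Over the whole step the calculation arrives at a reaction energy in electronic energy between the minima at the two ends of the path at M06-2X/def2-TZVP//B3LYP-D3(BJ)/def2-SVP in the gas phase that comes to -25.9 kcal/mol. The saddle point itself presents a 26.3 kcal/mol barrier in electronic energy above the complex of the two partners at M06-2X/def2-TZVP//B3LYP-D3(BJ)/def2-SVP in the gas phase. The blind forecast of 28.0 kcal/mol for the barrier in electronic energy above the complex of the two partners at M06-2X/def2-TZVP//B3LYP-D3(BJ)/def2-SVP in the gas phase lies 1.7 kcal/mol over the calculated value and counts as a hit.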